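The bonds that have to change can be read straight off the drawing: `C[Si](C)(C)[N:7]=[N+:1]=[N-:9].C/[CH:2]=[CH:3]\OC(F)(F)F>>C[Si](C)(C)[N:7]1[N:1]=[N:9][C@H:3](OC(F)(F)F)[C@@H:2]1C`. N7-C2 is one new bond and N9-C3 is the other. N7-N1 drops to a single bond, and C2-C3 drops to a single bond. The step drawn here, read from left to right, is a 1,3-dipolar cycloaddition of an azide to an alkene.

Look at who carries what. N7 is the azide nitrogen that bears the trimethylsilyl group, N1 is the middle nitrogen, and N9 is the nitrogen at the open end. On the alkene, C2 bears the methyl group and C3 bears the oxygen of the trifluoromethoxy group. The silylated nitrogen therefore ends up on the methyl carbon, and the end nitrogen ends up on the oxygen-bearing carbon. The product is a closed ring of N7, N1, N9, C3 and C2, five atoms in all.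

At the saddle point the reacting atoms form a ring of five atoms. That saddle point and the minima on both sides of it were optimised at B3LYP-D3(BJ)/def2-SVP, and every other level here is a single point on those geometries. How high is the barrier at the geometry's own level? What do the other levels give? How far does each one stand from the first?

What follows is electronic energy at B3LYP-D3(BJ)/def2-SVP in the gas phase, with each barrier counted from the complex of the two partners, wherever nothing else is named. On that footing the step carries a barrier of 27.0 kcal/mol in electronic energy above the complex of the two partners at B3LYP-D3(BJ)/def2-SVP in the gas phase. Swap in a second functional on the same basis set, and the step shows a barrier of 26.4 kcal/mol in electronic energy above the complex of the two partners at PBE0-D3(BJ)/def2-SVP//B3LYP-D3(BJ)/def2-SVP in the gas phase. Keep that functional, swap the basis set, and the figure is a barrier of 28.1 kcal/mol in electronic energy above the complex of the two partners at PBE0-D3(BJ)/def2-TZVP//B3LYP-D3(BJ)/def2-SVP in the gas phase. A third functional, on another basis set, brings a barrier of 30.1 kcal/mol in electronic energy above the complex of the two partners at ωB97X-D/6-311+G(d,p)//B3LYP-D3(BJ)/def2-SVP in the gas phase. That third functional on one more basis set carries a barrier of 32.8 kcal/mol in electronic energy above the complex of the two partners at ωB97X-D/def2-TZVP//B3LYP-D3(BJ)/def2-SVP in the gas phase.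

Now the other end of the path, where the ring is closed. The geometry's own level comes with a reaction energy that comes to -14.0 kcal/mol in electronic energy between the minima at the two ends of the path at B3LYP-D3(BJ)/def2-SVP in the gas phase. The second functional brings a reaction energy that comes to -21.4 kcal/mol in electronic energy between the minima at the two ends of the path at PBE0-D3(BJ)/def2-SVP//B3LYP-D3(BJ)/def2-SVP in the gas phase. Its other basis set returns a reaction energy that comes to -18.1 kcal/mol in electronic energy between the minima at the two ends of the path at PBE0-D3(BJ)/def2-TZVP//B3LYP-D3(BJ)/def2-SVP in the gas phase. The third functional shows a reaction energy that comes to -19.7 kcal/mol in electronic energy between the minima at the two ends of the path at ωB97X-D/6-311+G(d,p)//B3LYP-D3(BJ)/def2-SVP in the gas phase. Its other basis set gives a reaction energy that comes to -16.2 kcal/mol in electronic energy between the minima at the two ends of the path at ωB97X-D/def2-TZVP//B3LYP-D3(BJ)/def2-SVP in the gas phase.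

That leaves the distance of each level from the geometry's own, taken in the same order. For the second functional on the shared basis set, in electronic energy in the gas phase, the change from B3LYP-D3(BJ)/def2-SVP to PBE0-D3(BJ)/def2-SVP//B3LYP-D3(BJ)/def2-SVP moves the barrier, counted from the complex of the two partners, by 0.6 kcal/mol: the two values count as about the same. Next, with its other basis set, in electronic energy in the gas phase, the change from B3LYP-D3(BJ)/def2-SVP to PBE0-D3(BJ)/def2-TZVP//B3LYP-D3(BJ)/def2-SVP raises the barrier, counted from the complex of the two partners, by 1.1 kcal/mol. Turning to the third functional, in electronic energy in the gas phase, the change from B3LYP-D3(BJ)/def2-SVP to ωB97X-D/6-311+G(d,p)//B3LYP-D3(BJ)/def2-SVP raises the barrier, counted from the complex of the two partners, by 3.1 kcal/mol. Last comes the remaining level: in electronic energy in the gas phase, the change from B3LYP-D3(BJ)/def2-SVP to ωB97X-D/def2-TZVP//B3LYP-D3(BJ)/def2-SVP raises the barrier, counted from the complex of the two partners, by 5.8 kcal/mol.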